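Student: How high is the barrier when propene slips into the carbon-nitrogen single bond of this amidine-like hydrazine, and what does the saddle point look like?

Tutor: Let us begin where somebody with only the drawings would begin. The forecaster thought at once of a four-centre exchange, a kind of process that it expected to be poorly disposed in orbital terms. It reasoned that a very high barrier should result, and it thought that only some polar character could ease it. The forecaster argued that the nitrogen with its lone pair should act as a nucleophile toward the methyl-bearing alkene carbon. It assumed that the strong bond to be broken and the missing catalyst would put the barrier above that of an ordinary cycloaddition. For the geometry, the forecaster pictured the breaking bond as substantially stretched but still present, and it expected the new carbon-carbon bond to be still long. The forecaster judged both to be about midway, and it concluded that the transition state would be central.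

Now the structures themselves. The whole step is `C[CH:1]=[CH2:3].[H]/N=[CH:2]\[NH:9]N>>[H]/N=[CH:2]\[CH2:3][CH:1](C)[NH:9]N`. To fix the names, partner A is `[H]/N=[CH:2]\[NH:9]N`, which bears C2 and N9, and partner B is `[CH2:3]=[CH:1]C`, which bears C1 and C3. Two bonds form, C3-C2 and C1-N9, and one bond breaks, N9-C2. The imine double bond on C2 is drawn the same on both sides. The reacting atoms C1, C3, C2 and N9 close a ring of four atoms at the saddle point, and the path has a single stage.

Take the geometry next, starting with the new carbon-carbon contact. The optimised saddle point has a C3-C2 distance of 2.10 Å at the transition state, against a C3-C2 distance of 1.51 Å at the product end of the path. On this length, the blind forecast of 2.20 Å for C3-C2 at the transition state was 0.10 Å too long, which counts as a hit. The second new bond appears with a C1-N9 distance of 1.79 Å. The bond that has to go starts from an N9-C2 distance of 1.37 Å at the reactant end of the path, and the saddle point shows an N9-C2 distance of 1.55 Å at the transition state. The forecast of 1.95 Å for N9-C2 was 0.40 Å too long.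

How far have the bonds come? A word on conventions is needed here: the charges are IAO charges and the bond orders are of Wiberg's kind, in the IAO basis, at B3LYP-D3(BJ)/def2-SVP. Bond by bond, C3-C2 has made 41% of its change in bond order at the transition state, C1-N9 has made 57% of its change in bond order and N9-C2 has made 31% of its change in bond order. Over the set, the three forming and breaking bonds have made 43% of their change in bond order on average. As to where that puts the saddle point along the path: the blind forecast that the transition state would be central holds: this is a central transition state.

That leaves your question about the height. For the energies, barriers are counted from the complex of the two partners; unless something else is named they are given in electronic energy, in the gas phase, at ωB97M-V/def2-TZVP//B3LYP-D3(BJ)/def2-SVP. What each molecule pays to reach its shape in the ring is part of it: the 29.3 kcal/mol of electronic energy to distort partner A, the 18.6 kcal/mol of electronic energy to distort partner B and the electronic interaction energy of 8.1 kcal/mol between them add up to the barrier of 56.0 kcal/mol in electronic energy above the separated molecules at B3LYP-D3(BJ)/def2-SVP in the gas phase. The step as a whole has a reaction energy in electronic energy between the minima at the two ends of the path at ωB97M-V/def2-TZVP//B3LYP-D3(BJ)/def2-SVP in the gas phase that comes to -9.4 kcal/mol. For the climb itself the calculation finds a barrier in electronic energy above the complex of the two partners at ωB97M-V/def2-TZVP//B3LYP-D3(BJ)/def2-SVP in the gas phase that comes to 63.2 kcal/mol. Set against that number, the blind forecast of 47.0 kcal/mol for the barrier in electronic energy above the complex of the two partners at ωB97M-V/def2-TZVP//B3LYP-D3(BJ)/def2-SVP in the gas phase was 16.2 kcal/mol too low.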